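`CO[c:8]1[cH:7][cH:5]o[cH:1]1.O=[N+]([O-])[CH:9]=[CH2:3]>>CO[C:8]1=[CH:7][C@H:5]2O[C@@H:1]1[C@@H:9]([N+](=O)[O-])[CH2:3]2`

`N#C[c:8]1[cH:7][cH:5]o[cH:1]1.O=[N+]([O-])[CH:9]=[CH2:3]>>N#C[C:8]1=[CH:7][C@@H:5]2O[C@H:1]1[C@H:9]([N+](=O)[O-])[CH2:3]2`

The pair shown is made of two reactions of a single class: from left to right as drawn, a Diels-Alder reaction each time.

Nitroethene stands on the left-hand side of both the methoxy member and the cyano member, with C3 as its methylene end and C9 as the carbon that bears the nitro group. Beside it stands a furan whose five-membered ring runs through C1, C8, C7, C5 and the ring oxygen, with C1 and C5 the two carbons bonded to that oxygen. The right-hand side of each reaction is a single bicyclic molecule: a six-membered carbon ring of C1, C8, C7, C5, C3 and C9, bridged between C1 and C5 by the oxygen. Two bonds are new, C5-C3 and C1-C9. No bond is gone from the drawing: C5-C7, C8-C1 and C3-C9 each drop to a single bond, and C7-C8 rises to a double bond. The one group that is changed is the substituent on C8: a methoxy group in the methoxy member, a cyano group in the cyano member. On the left-hand side, C8 is a ring carbon next to C1, and the bonds C8-C1 and C7-C8 both start from it. On the right-hand side, the group stands on C8 as one end of the C7-C8 double bond, next to C1 and two bonds from C5.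

The four numbers rest on the structures optimised at B3LYP-D3(BJ)/def2-SVP; two reaction energies within 1.0 kcal/mol of each other are too close to call; otherwise the more negative one is named as the lower; either member's reaction energy is a difference between the separate, relaxed molecules of the two sides: right-hand side less left-hand side; neither the kind of energy nor the medium changes: each number is an electronic reaction energy in the gas phase.

The methoxy member's reaction energy at M06-2X/def2-TZVP amounts to -20.0 kcal/mol, the cyano member's to -11.6 kcal/mol, so that the methoxy member lies 8.4 kcal/mol lower.

At ωB97M-V/def2-TZVP the reaction energy of the methoxy member is -23.2 kcal/mol and that of the cyano member -15.0 kcal/mol; the two differ by 8.2 kcal/mol, with the methoxy member the lower.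

The difference, the cyano member's reaction energy less the methoxy member's, is itself a reaction energy: that of a formal exchange, the cyano member's reaction run forwards and the methoxy member's run backwards.

The step from M06-2X/def2-TZVP to ωB97M-V/def2-TZVP changes the reaction energy of the methoxy member by -3.2 kcal/mol and that of the cyano member by -3.4 kcal/mol; the difference between the two changes by 0.2 kcal/mol, from +8.4 kcal/mol to +8.2 kcal/mol.

The count for this class covers 3,579 pairs built from 3,823 reactions: signs aside, the median is 2.6 kcal/mol for a reaction energy's shift and 0.2 kcal/mol for a difference's change, and 0.4 kcal/mol bounds the change in eight pairs out of ten; for the 2,149 pairs that can be ranked at M06-2X/def2-TZVP, the ranking at ωB97M-V/def2-TZVP is the same in 2,058, reversed in none and too close to call in 91; this pair was itself counted.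

Looking ahead to the next pair of this class, the difference at M06-2X/def2-TZVP serves as the estimate at ωB97M-V/def2-TZVP, to within 0.4 kcal/mol eight times out of ten; in 2,058 of the 2,149 ranked pairs the lower member stays the same; for a single reaction energy the median shift is 2.6 kcal/mol, two times the difference's 0.2 kcal/mol or more; whether either level is right in itself, these counts do not say.

This pair: a change of 0.2 kcal/mol in the difference, within the 0.4 kcal/mol that covers eight pairs in ten; and the methoxy member keeps the lower reaction energy from M06-2X/def2-TZVP to ωB97M-V/def2-TZVP.

How often such an estimate holds was counted on some computed cases of the class; for further cases it may hold less often.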